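Let us look at what sits on the reacting atoms in `C/[CH:2]=[N+:6](/C)[O-:3].C[C:1]#[C:5]C1CCC1>>C[C@H:2]1[N:6](C)[O:3][C:5](C2CCC2)=[C:1]1C`. On the left, C2 carries a methyl group and one hydrogen, and it is doubly bonded to N6. N6 carries a second methyl group and O3, with a formal plus charge on N6 and a formal minus charge on O3. In the partner, C1 and C5 share a triple bond; C1 carries a methyl group and C5 a cyclobutyl group. Two bonds form, C2-C1 and O3-C5, and the drawn product has a five-membered ring made of C2, N6, O3, C5 and C1. C2-N6 drops to a single bond, and C1-C5 is drawn double on the right.

The step drawn here, read from left to right, is a 1,3-dipolar cycloaddition of a nitrone to an alkyne.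

We optimise the saddle point and the minima on both sides at B3LYP-D3(BJ)/def2-SVP in the gas phase. At the saddle point the reacting atoms form a ring of five atoms. Every other level here is a single point on those structures. What number does each level put on the barrier? What does each give for the reaction energy? And how large is each shift against the geometry's own level?

The level is B3LYP-D3(BJ)/def2-SVP in the gas phase, the energies are given in electronic energy and a barrier is counted from the separated molecules, unless something else is named. On the optimised structures themselves, the calculation arrives at a barrier of 10.9 kcal/mol in electronic energy above the separated molecules at B3LYP-D3(BJ)/def2-SVP in the gas phase. Now one basis set after another: the first single point gives a barrier of 10.1 kcal/mol in electronic energy above the separated molecules at B3LYP-D3(BJ)/6-31G(d)//B3LYP-D3(BJ)/def2-SVP in the gas phase. The second single point comes out with a barrier of 16.3 kcal/mol in electronic energy above the separated molecules at B3LYP-D3(BJ)/def2-TZVP//B3LYP-D3(BJ)/def2-SVP in the gas phase. Another functional then brings us to a barrier of 16.2 kcal/mol in electronic energy above the separated molecules at ωB97M-V/def2-TZVP//B3LYP-D3(BJ)/def2-SVP in the gas phase.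

Now the reaction energies, in the same order. The optimised structures give a reaction energy that comes to -47.4 kcal/mol in electronic energy between the separate, relaxed molecules of the two sides at B3LYP-D3(BJ)/def2-SVP in the gas phase. The first single point yields a reaction energy that comes to -49.1 kcal/mol in electronic energy between the separate, relaxed molecules of the two sides at B3LYP-D3(BJ)/6-31G(d)//B3LYP-D3(BJ)/def2-SVP in the gas phase. For the second single point we have a reaction energy that comes to -39.1 kcal/mol in electronic energy between the separate, relaxed molecules of the two sides at B3LYP-D3(BJ)/def2-TZVP//B3LYP-D3(BJ)/def2-SVP in the gas phase. The other functional yields a reaction energy that comes to -48.0 kcal/mol in electronic energy between the separate, relaxed molecules of the two sides at ωB97M-V/def2-TZVP//B3LYP-D3(BJ)/def2-SVP in the gas phase.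

What separates each single point from the geometry's own level? From B3LYP-D3(BJ)/def2-SVP to B3LYP-D3(BJ)/6-31G(d)//B3LYP-D3(BJ)/def2-SVP the barrier, counted from the separated molecules, moves by 0.8 kcal/mol: the two values count as about the same; both barriers are in electronic energy in the gas phase. Next in line, from B3LYP-D3(BJ)/def2-SVP to B3LYP-D3(BJ)/def2-TZVP//B3LYP-D3(BJ)/def2-SVP the barrier, counted from the separated molecules, rises by 5.4 kcal/mol; both barriers are in electronic energy in the gas phase. For the other functional, from B3LYP-D3(BJ)/def2-SVP to ωB97M-V/def2-TZVP//B3LYP-D3(BJ)/def2-SVP the barrier, counted from the separated molecules, rises by 5.3 kcal/mol; both barriers are in electronic energy in the gas phase.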